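We begin at the whiteboard with what the forecaster can see: the structures, the bonds that change, the level, the medium and the question. On the board that is `C[C@@H](Cn1ccc(n1)-c1ccc(C#N)c(Cl)c1)Nc1ncc[c:5]([Cl:2])n1.[n-:1]1cccn1>>N([C@H](Cn1nc(cc1)-c1ccc(C#N)c(c1)Cl)C)c1n[c:5](ccn1)-[n:1]1nccc1.[Cl-:2]`. What it cannot see is any number of the calculation. As drawn, the step is an attack of an anion at an aromatic carbon that bears a halogen. On the substrate C5 bears Cl2, and on the pyrazolide N1 carries the negative charge. C5-N1 forms and C5-Cl2 breaks.

Let us retell the reasoning from those drawings. The forecaster reasoned that the ring nitrogens can carry the negative charge that builds up, which should leave C5 well activated. It also thought that the amino group would take away some of that activation. In the gas phase the pyrazolide should bind firmly at the amino hydrogen. The forecaster reasoned that this contact lies remote from C5, so the anion should give up much of that binding to reach the carbon. The forecaster judged that the barrier should combine the cost of the addition with that lost binding and a small entropy change. It expected the new bond C5-N1 to be well formed but clearly longer than in the product. It expected C5-Cl2 to be moderately stretched, since negative charge should flow through the ring onto the departing chloride.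

Now we turn to the calculation. OrbMol v2 (a neural network potential) yielded energies and coordinates. The scale is gas-phase free energy (low modes after Grimme, 298 K, 1 atm), from the partners' complex.

How high is the step? The computation yields a 9.4 kcal/mol barrier. The blind forecast of 17.0 kcal/mol for the barrier ended up 7.6 kcal/mol too high. For the overall step we write down a -41.7 kcal/mol reaction energy from the first minimum to the last, the products lying together as one complex. The barrier is counted from one arrangement and conformer of the partners, and a lower one is not ruled out.

Next we look at the transition state itself. GFN2-xTB supplied charges and Wiberg bond orders. For the bond to the pyrazolide nitrogen we put two values on the board: a C5-N1 distance of 1.41 Å at the product end of the path and a C5-N1 distance of 1.96 Å at the saddle. The guess of 1.90 Å for C5-N1 proved 0.06 Å too short. The same bond carries a bond order of 0.40 for C5-N1.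

Over on the chlorine side, the computed structure has a bond order of 0.88 for C5-Cl2. We set a C5-Cl2 distance of 1.74 Å at the start of the path beside C5-Cl2 of length 1.79 Å at the saddle point. The guess of 2.10 Å for C5-Cl2 turned out 0.31 Å too long. The potential was fitted to ωB97M-V in def2-TZVPD. The energy of the saddle point was lowered by three tenths of a kcal/mol, to match DFT on related steps.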